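Which bonds have to be made and broken in `[H]/[N:7]=[CH:1]/[CH2:3][C:5](N)=O>>N[C:5](=O)[NH:7][CH:1]=[CH2:3]`? The bond C5-N7 has to form, and the bond C3-C5 has to break.

The steps of its class are taken from two public data sets and computed anew: those in which the same pattern of bonds between the same elements forms, breaks and changes in order.

What is the starting molecule? The reactant, `[H]/[N:7]=[CH:1]/[CH2:3][C:5](N)=O`, has a backbone of three carbons, C1, C3 and C5. C1 carries one hydrogen and a double bond to N7, and N7 carries one hydrogen of its own, which makes this end of the chain an imine. C3 is a methylene group with two hydrogens, joined to C1 on one side and to C5 on the other. C5 is the carbon of a primary amide: it bears a carbonyl oxygen and an amino group.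

Which atoms does the new bond join? In the reactant, N7 is linked to C5 only through C1 and C3. The whole amide unit, C5 with its oxygen and its amino group, changes its point of attachment from C3 to N7.

What happens to the bonds between those two ends? C3-C1 rises to a double bond, and C1-N7 drops to a single bond. The hydrogens all stay on the atoms that carry them in the reactant.

What shape do the reacting atoms take on the way? At the saddle point, C1, C3, C5 and N7 form a ring of four atoms.

What does the product hold that is new? In `[CH2:3]=[CH:1][NH:7][C:5](N)=O`, C5 bears N7 in place of C3, so that its carbonyl group stands between two nitrogens, as in a urea. N7 now bears a vinyl group, whose methylene end is C3.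

Both barriers are electronic energies in the gas phase, counted from the minimum at the reactant end of the path, on geometries from B3LYP-D3(BJ)/def2-SVP.

The barrier of this step: 64.0 kcal/mol at B3LYP/def2-SVP; 64.0 kcal/mol at B3LYP-D3(BJ)/def2-SVP; the move, 0.0 kcal/mol.

That move has a median of -0.1 kcal/mol in its class (282 steps computed alike) and runs from -0.8 kcal/mol to +0.5 kcal/mol in eight of ten: this step lies inside that span.

Between B3LYP/def2-SVP and B3LYP-D3(BJ)/def2-SVP the class's median move is small, -0.1 kcal/mol: on a next step of this class computed alike it is the allowance that counts: 0.7 kcal/mol around the barrier at B3LYP/def2-SVP with the median added, as in eight of ten or more of these steps.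

On this step itself 64.0 kcal/mol with the median added gives 63.9 kcal/mol, 0.1 kcal/mol from the 64.0 kcal/mol at B3LYP-D3(BJ)/def2-SVP: within that allowance; with nothing added the two barriers lie 0.0 kcal/mol apart; this step is one of the 282 steps counted.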